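The question: what are the two sides of this step, which bonds are new, and where does the step stand in its class?

The step as drawn is `CC[C:3]#[N+:2][O-:7].COC(=O)[C:9](SC)=[CH2:6]>>CC[C:3]1=[N:2][O:7][C@@:9](SC)(C(=O)OC)[CH2:6]1`, with an ethyl group on C3 of the one molecule, and a methylthio group and a methyl ester group on C9 of the other. As drawn, from left to right, this step is a 1,3-dipolar cycloaddition of a nitrile oxide to an alkene.

On the left, the nitrile oxide has C3 triple-bonded to N2; N2 bears a positive formal charge, and O7, bonded to N2, bears a negative one. The alkene beside it has a methylene end, C6, double-bonded to C9. On the right stands one molecule with a five-membered ring, made up of C3, N2, O7, C9 and C6, and it bears no formal charges.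

Two bonds form: C3-C6, which joins the carbon with the ethyl group to the methylene end, and O7-C9, which joins the oxygen to the carbon with the two substituents. No bond breaks. C6-C9 drops to a single bond, and C3-N2 drops to a double bond, the one double bond of the ring. C9 is drawn with a defined configuration, bonded to O7, C6, sulfur and the ester carbon.

The geometries come from B3LYP-D3(BJ)/def2-SVP and stay the same at both levels; the comparison is of electronic energies in the gas phase; a reaction energy is the difference between the separate, relaxed molecules of the two sides. From M06-2X/def2-TZVP to ωB97M-V/def2-TZVP this step's reaction energy goes from -44.6 kcal/mol to -49.4 kcal/mol: a shift of -4.8 kcal/mol. Within the class, over 1,539 counted steps, the shift has a median of -4.3 kcal/mol, eight of ten from -5.1 kcal/mol to -3.3 kcal/mol; among those counted, this step lies inside that span. As to a further step of the class, the reaction energy at ωB97M-V/def2-TZVP is estimated as the one at M06-2X/def2-TZVP less 4.3 kcal/mol, usually to within 1.0 kcal/mol, that span's farthest reach from its median; the margin is on the shift between the two levels alone, not on how accurate either level is. Applied to this step, the rule turns -44.6 kcal/mol into -48.9 kcal/mol (less 4.3 kcal/mol); the value computed at ωB97M-V/def2-TZVP is -49.4 kcal/mol, a gap of 0.5 kcal/mol, inside the margin.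

How often such an estimate holds was counted on some computed cases of the class; for further cases it may hold less often.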